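Which bonds have to be made and broken in `C[C@H:4]1[CH:8]=[C:7](c2ncco2)[CH2:2][C:3](=O)[O:1]1>>C/[CH:4]=[CH:8]/[C:7](c1ncco1)=[CH2:2].O=[C:3]=[O:1]`?

The step drawn here, read from left to right, is a retro-hetero-Diels-Alder loss of carbon dioxide from a 3,6-dihydro-2-pyranone to a diene.

Which bonds break? C2-C3 breaks and C4-O1 breaks. Each is a single bond of the six-membered ring of the reactant.

Which bonds are made? Every pair of atoms bonded in the products is already bonded in the reactant, and the remaining changes are changes of order. C2-C7 rises to a double bond, C8-C4 rises to a double bond, and O1-C3 rises to a double bond. C7-C8 drops to a single bond.

What does the reactant look like around these bonds? Its ring runs O1, C3, C2, C7, C8, C4 and back to O1. C3 is the carbonyl carbon of a cyclic ester: it bears a doubly bonded oxygen and is joined to the ring oxygen O1. C7 and C8 carry the one carbon-carbon double bond of the ring.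

What sits at the reacting atoms? C2 is a methylene group between C3 and C7. C7 bears an oxazole ring, attached through the carbon that lies between the nitrogen and the oxygen of that five-membered ring; none of its atoms is among the bonds that change. C8 bears one hydrogen. C4 bears one hydrogen and a methyl group, and it is a stereocentre as drawn.

What is new in the products? The six-membered ring is gone, and the stereocentre with it. The diene is an open chain with a terminal methylene group at C2, and its new C8-C4 double bond is drawn trans. C3 leaves as the carbon of carbon dioxide, with O1 and the former carbonyl oxygen as its two oxygens.

B3LYP-D3(BJ)/def2-SVP, gas phase, for energies, geometries and harmonic frequencies alike; in this class one molecule passes through the saddle point, and both barriers count from the reactant at its lowest located minimum.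

The energy that vibrations keep at absolute zero, the zero-point energy, differs between starting point and saddle point: that difference is added.

In electronic energy 34.8 kcal/mol, with zero-point energy 32.3 kcal/mol: this reaction's correction comes to -2.5 kcal/mol.

491 reactions counted for the class: a median correction of -2.5 kcal/mol, four in five between -2.8 kcal/mol and -2.1 kcal/mol.

Among these reactions a correction of -2.5 kcal/mol brought the electronic barrier to the one with zero-point energy, within a margin of 0.4 kcal/mol, in at least four cases in five.

Here: 32.3 kcal/mol with the median correction, 32.3 kcal/mol by the calculation: 0.0 kcal/mol apart, inside the margin.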